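Question: how high is the barrier of this step, and how far does that number differ from level to level when the structures stay those optimised at B3LYP-D3(BJ)/def2-SVP?

The step as drawn is `C1CC[CH:1]=[N+:5]([O-:3])C1.C[C:2]#[C:8]CC#N>>C[C:2]1=[C:8](CC#N)[O:3][N:5]2CCCC[C@@H:1]21`. On the left, C1 is a ring carbon that bears one hydrogen and is double-bonded to N5. N5 carries a formal positive charge and O3 a formal negative charge, and C1 and N5 both belong to a six-membered ring. In the other molecule, C2 bears a methyl group, while C8 bears a methylene group that carries the cyano group. C2 and C8 are joined by a triple bond. As drawn, from left to right, this step is a 1,3-dipolar cycloaddition of a nitrone to an alkyne.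

Two bonds form, C1-C2 and O3-C8. C1-N5 drops to a single bond, and C2-C8 is drawn double in the product. The product therefore has a new five-membered ring of C1, C2, C8, O3 and N5, fused to the six-membered ring. At the saddle point, the reacting atoms form a ring of five atoms.

The saddle point and the minima on both sides were optimised at B3LYP-D3(BJ)/def2-SVP, and each other level here is a single point on those structures. How high is the saddle point, and what does the whole step release? What do the single points give for the same two quantities?

Unless something else is named, barriers are counted from the separated molecules and given in electronic energy, in the gas phase, at B3LYP-D3(BJ)/def2-SVP. At the level of the optimisation, the calculation finds a barrier of 3.9 kcal/mol in electronic energy above the separated molecules at B3LYP-D3(BJ)/def2-SVP in the gas phase. For the whole step, the same level yields a reaction energy that comes to -49.4 kcal/mol in electronic energy between the separate, relaxed molecules of the two sides at B3LYP-D3(BJ)/def2-SVP in the gas phase.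

Now the first single point. Here the step has a barrier of 5.9 kcal/mol in electronic energy above the separated molecules at M06-2X/6-31G(d)//B3LYP-D3(BJ)/def2-SVP in the gas phase. Its overall change is a reaction energy that comes to -55.4 kcal/mol in electronic energy between the separate, relaxed molecules of the two sides at M06-2X/6-31G(d)//B3LYP-D3(BJ)/def2-SVP in the gas phase. From B3LYP-D3(BJ)/def2-SVP to M06-2X/6-31G(d)//B3LYP-D3(BJ)/def2-SVP the barrier, counted from the separated molecules, rises by 2.0 kcal/mol; both barriers are in electronic energy in the gas phase.

The second single point remains. This one assigns the step a barrier of 11.5 kcal/mol in electronic energy above the separated molecules at ωB97X-D/def2-TZVP//B3LYP-D3(BJ)/def2-SVP in the gas phase. Its overall change is a reaction energy that comes to -47.9 kcal/mol in electronic energy between the separate, relaxed molecules of the two sides at ωB97X-D/def2-TZVP//B3LYP-D3(BJ)/def2-SVP in the gas phase. From B3LYP-D3(BJ)/def2-SVP to ωB97X-D/def2-TZVP//B3LYP-D3(BJ)/def2-SVP the barrier, counted from the separated molecules, rises by 7.6 kcal/mol; both barriers are in electronic energy in the gas phase.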